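`CO[C:2]1=[N:3][C@H:4](C2OCCO2)[CH2:6]1>>CO[C:2](/[N:3]=[CH:4]/C1OCCO1)=[CH2:6]`

`CC[C@H:4]1[CH2:6][C:2](OC)=[N:3]1>>CC/[CH:4]=[N:3]/[C:2](OC)=[CH2:6]`

Taken from left to right as drawn, the one reaction is a four-electron ring opening of a 1-azetine and so is the other.

The 1,3-dioxolan-2-yl member and the ethyl member share one core: a four-membered ring of three carbon atoms and one nitrogen atom, with a methoxy group on the ring carbon that carries the carbon-nitrogen double bond. In each member the ring atoms on the left-hand side run C2, N3, C4, C6, with a double bond between C2 and N3, single bonds N3-C4, C6-C4 and C6-C2, and a methylene group at C6. The right-hand side of each member is an open chain, C6, C2, N3, C4, with two double bonds. C6-C4 breaks and the ring is gone. C6-C2 rises to a double bond, N3-C4 rises to a double bond, and C2-N3 drops to a single bond. The one changed group stands on C4. In the 1,3-dioxolan-2-yl member it is the 1,3-dioxolan-2-yl group, joined to C4 through the ring carbon between two oxygen atoms; in the ethyl member it is an ethyl group, joined through its methylene carbon. On both sides of each reaction the group is bonded directly to C4, an atom whose bonds change: an end of C6-C4 on the left-hand side, and the carbon end of N3-C4 on the right-hand side.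

The four numbers rest on the structures optimised at B3LYP-D3(BJ)/def2-SVP; neither the kind of energy nor the medium changes: each number is an electronic reaction energy in the gas phase; reaction energies are ranked with their signs, the more negative being the lower, and not ranked at 1.0 kcal/mol or less apart; a reaction energy is, for both members, the difference between the reactant and the product, each at its lowest located minimum, left-hand side subtracted from right-hand side. At B3LYP/def2-SVP the reaction energy of the 1,3-dioxolan-2-yl member is 4.0 kcal/mol and that of the ethyl member -1.5 kcal/mol; the ethyl member's reaction energy is the lower of the two, by 5.5 kcal/mol. At B3LYP-D3(BJ)/def2-SVP the 1,3-dioxolan-2-yl member shows a reaction energy of 4.5 kcal/mol, the ethyl member one of -1.5 kcal/mol; the difference comes to 6.0 kcal/mol, and the lower value belongs to the ethyl member. Run the ethyl member's reaction forwards and the 1,3-dioxolan-2-yl member's backwards, on paper: the energy of that exchange is the ethyl member's reaction energy less the 1,3-dioxolan-2-yl member's. From B3LYP/def2-SVP to B3LYP-D3(BJ)/def2-SVP, +0.5 kcal/mol is the shift of the 1,3-dioxolan-2-yl member's reaction energy and 0.0 kcal/mol that of the ethyl member's; with its sign, the difference is -5.5 kcal/mol before and -6.0 kcal/mol after the change, 0.5 kcal/mol apart. The count for this class covers 399 pairs built from 336 reactions: a reaction energy shifts by 1.0 kcal/mol in the median, a difference by 0.3 kcal/mol (sizes only); eight in ten differences change by 0.7 kcal/mol at most; a lower member is named at B3LYP/def2-SVP in 312 pairs; at B3LYP-D3(BJ)/def2-SVP that member stays lower in 297, gives way in 1, and the call is too close in 14; that count includes this pair. Given a further pair from this class, the difference at B3LYP/def2-SVP serves as the estimate at B3LYP-D3(BJ)/def2-SVP, to within 0.7 kcal/mol eight times out of ten; the lower member stays the lower in 297 of 312 pairs that can be ranked; the 0.3 kcal/mol of a difference compares with 1.0 kcal/mol for a reaction energy on its own: at least double; agreement between the two settings is counted; the accuracy of either level is a separate matter. For this pair the rule is off by 0.5 kcal/mol, a miss within the 0.7 kcal/mol that covers eight pairs in ten; the ethyl member stays the lower member, at B3LYP/def2-SVP and at B3LYP-D3(BJ)/def2-SVP.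

How often such an estimate holds was counted on some computed cases of the class; for further cases it may hold less often.

With the geometries unchanged, a better level, ωB97M-V/def2-TZVP, gives reaction energies of +3.9 kcal/mol for the ethyl member and +9.1 kcal/mol for the 1,3-dioxolan-2-yl member. In electronic energy the step for the ethyl member is therefore uphill, not downhill.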